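Start with the groups that sit on or next to the reacting atoms, all on view in the reaction as drawn: `COC(=O)[C@@]1(NC(C)=O)C[C@H:7]2[CH:4]=[CH:5][C@@H:9]1[C:3](=O)[O:6]2>>O=[C:3]=[O:6].COC(=O)[C@@]1(NC(C)=O)C[CH:7]=[CH:4][CH:5]=[CH:9]1`. The step drawn here, read from left to right, is a retro-Diels-Alder loss of carbon dioxide from the bicyclic adduct of a 2-pyrone and an alkene. The reactant, `COC(=O)[C@@]1(NC(C)=O)C[C@H:7]2[CH:4]=[CH:5][C@@H:9]1[C:3](=O)[O:6]2`, has two bridgehead carbons, C7 and C9, and each of them carries one hydrogen. C7 is bonded to the ring oxygen O6, to the alkene carbon C4 and to a methylene carbon. C9 is bonded to the carbonyl carbon C3, to the alkene carbon C5 and to a quaternary carbon. That quaternary carbon is where the substituents are: it holds a methyl ester and an acetamido group, with the nitrogen of the acetamido group sitting directly on the ring carbon. It stands right next to C9, so both groups sit on a neighbour of C9. The methylene carbon next to C7 bears hydrogens alone. C4 and C5 each carry one hydrogen and no other group. C3 bears its carbonyl oxygen and is bonded to O6, and these two atoms make up the lactone link between C7 and C9. Three bridges of two atoms each run between the bridgeheads: the alkene, the pair of methylene and quaternary carbons, and the lactone link. Any two of these bridges, with the bridgeheads, close a ring of six atoms.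

Two bonds break in this step, C9-C3 and C7-O6. The lactone link leaves as carbon dioxide, `O=[C:3]=[O:6]`, which holds C3, O6 and the carbonyl oxygen. O6-C3 rises to a double bond. In the carbon ring, C5-C4 drops to a single bond, and C9-C5 and C4-C7 each rise to a double bond. The product ring, `COC(=O)[C@]1(NC(C)=O)[CH:9]=[CH:5][CH:4]=[CH:7]C1`, is a ring of six carbons with two double bonds in a row of four atoms, C7, C4, C5 and C9. No hydrogen moves in this step. The quaternary carbon keeps its methyl ester and its acetamido group, and it still stands next to C9, now a doubly bonded carbon.

Counted from the minimum at the reactant end of the path, the energies are electronic, at B3LYP-D3(BJ)/def2-SVP in the gas phase; how far a bond has come is measured by the share made of its change in Wiberg bond order from end to end of the path. This step's barrier is 28.5 kcal/mol and its reaction energy -7.0 kcal/mol. At the saddle point C9-C3 measures 1.77 Å (bond order 0.61) and C7-O6 measures 2.24 Å (bond order 0.24). There the two breaking bonds have come 54% of their way on the mean; in its class, 246 steps computed alike, the median is 54% and eight of ten lie between 53% and 55%: this step lies at that median. Halved at the median of their reaction energies, -9.5 kcal/mol, these steps show a median of 54% at the saddle points of the more downhill half and of 54% in the other half: within a point of each other: in this class the two halves do not part; this step is of the less downhill half. Beside two other classes computed alike, from the most downhill on, each with its median reaction energy and the median of how far the bonds have come at its saddle points: 695 steps of the kind a 1,3-dipolar cycloaddition of a sulfine (a thiocarbonyl oxide) to an alkyne: -56.6 kcal/mol, 30%; this step's own class, 246 steps: -9.5 kcal/mol, 54%; 421 steps of the kind an azide-tetrazole ring closure: +1.0 kcal/mol, 36%. Over the steps of this step's class the bond in C9-C3's place is the further along at the saddle point in 0 of every 100, the one in C7-O6's place in 100; in 0 the two are level or no call can be made; in this step C7-O6 is the further along. In this step's class the bonds have come within one point of the class's median in eight of ten or more of the steps: so much to allow for on a next step of the class. On the same geometries the more reliable ωB97M-V/def2-TZVP gives this step a barrier of 35.6 kcal/mol. At ωB97M-V/def2-TZVP the median reaction energy for the 1,3-dipolar cycloaddition of a sulfine to an alkyne would be about -49 kcal/mol in place of -56.6 kcal/mol. At ωB97M-V/def2-TZVP the median reaction energy for the azide-tetrazole ring closure would be about -5 kcal/mol in place of +1.0 kcal/mol, so over half of the steps counted for it are downhill, not uphill.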